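`O=[N+]([O-])c1ccc([CH:2]=[O+:8][BH3-:6])cc1`

Two bonds are at stake: H6-C2 has to form and B6-H6 has to break, in the step `O=[N+]([O-])c1ccc([CH:2]=[O+:8][BH3-:6])cc1>>O=[N+]([O-])c1ccc([CH2:2][O:8][BH2:6])cc1`. The step drawn here, read from left to right, is a hydride shift from boron to carbon in the Lewis adduct of a borane and a carbonyl compound.

Read the left side atom by atom. B6 carries three hydrogens, H6 among them, and a formal negative charge. It is joined to O8, which carries a formal positive charge and a double bond to C2. C2 holds one hydrogen of its own and is bonded to a benzene ring, and the ring carbon opposite that attachment bears a nitro group.

On the right side the former H6 stands on C2, which now holds two hydrogens. C2-O8 drops to a single bond. B6 keeps two hydrogens and stays joined to O8, and the formal charges on B6 and O8 are gone. The nitro group and the ring are drawn alike on both sides. Both sides hold the same atoms; the drawing differs in where H6 is bonded, in the bond between C2 and O8, and in the formal charges. So H6 has to pass from B6 to C2, the two atoms that flank O8.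

Two terms come before any number. Barriers are counted from the minimum at the reactant end of the path; unless something else is named they are given in electronic energy, in the gas phase, at B3LYP-D3(BJ)/def2-SVP. Charges are IAO charges and bond orders are Wiberg bond orders in the IAO basis.

How high is the climb from the left-hand structure to the transition state? In the calculation the climb comes out as a barrier in electronic energy above the minimum at the reactant end of the path at B3LYP-D3(BJ)/def2-SVP in the gas phase that comes to 15.3 kcal/mol. Beside it stands a barrier in electronic energy above the minimum at the reactant end of the path at ωB97M-V/def2-TZVP//B3LYP-D3(BJ)/def2-SVP in the gas phase that comes to 13.2 kcal/mol.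

Where does the transition state lie in the stretch in which the bonds change? The transition state comes at 14% of the stretch of the path in which the bonds change.

How far have the bond changes come at that point? Judged by how far the bond changes have come at the transition state, 11% on average (under 40% early, over 60% late), the transition state is early; the per cent of the stretch says where it lies on the way, which is another measure. The path runs in one stage.

To follow the path, look at H6 and its two neighbours in the shift, B6 and C2. At 3% of the stretch of the path in which the bonds change the electronic energy at B3LYP-D3(BJ)/def2-SVP in the gas phase is 15.1 kcal/mol above the minimum at the reactant end of the path, with H6-C2 at 2.17 Å (bond order 0.04), B6-H6 at 1.24 Å (0.90).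

Look again at H6, now with H6-C2 and B6-H6 in view. At 51% of that stretch the energy is 2.8 kcal/mol, with H6-C2 at 1.33 Å (bond order 0.53), B6-H6 at 1.43 Å (0.34). At 51% of that stretch the path is not yet at its end: the energy there lies 37.6 kcal/mol above the minimum at the product end of the path. The calculation gives the step a reaction energy in electronic energy between the minima at the two ends of the path at B3LYP-D3(BJ)/def2-SVP in the gas phase that comes to -34.8 kcal/mol.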